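Here is the step on the board for you today: `CC(=O)c1cc[n:1]cc1.[CH2:2]1[O:4][O:5]1>>CC(=O)c1cc[n+:1]([O-:4])cc1.[CH2:2]=[O:5]`. The step drawn here, read from left to right, is an oxidation of a pyridine at nitrogen to its N-oxide by a dioxirane. Which bonds have to be made, and which have to be broken? You make one, N1-O4, and you break two, O4-O5 and O4-C2. What becomes of O5-C2? It rises to a double bond.

Now take the molecules one at a time, beginning on the left. The pyridine ring is six-membered, and the dioxirane ring is three-membered. An acetyl group stands on the ring carbon opposite N1. What do you find at N1 itself? Two ring carbons, and neither a hydrogen nor any other substituent. In the dioxirane, C2 carries two hydrogens and is bonded to both O4 and O5, and those two oxygens are also bonded to each other.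

What do you find on the right? O4 passes from its ring to N1. As drawn, N1 now carries a formal positive charge and O4 a formal negative one, and the oxide as a whole is neutral. And the other product? C2 keeps its two hydrogens and stays bonded to O5, and that molecule is formaldehyde.

One set of geometries, optimised at B3LYP-D3(BJ)/def2-SVP, serves both levels; the comparison is of electronic energies in the gas phase; each reaction energy is taken between the separate, relaxed molecules of the two sides. This step's reaction energy is -37.0 kcal/mol at B3LYP-D3(BJ)/def2-SVP and -29.0 kcal/mol at ωB97M-V/def2-TZVP; that is a shift of +8.0 kcal/mol. For this class (36 counted steps), shifts run from +6.2 kcal/mol to +7.7 kcal/mol in eight cases of ten, with a median of +6.8 kcal/mol; not among those counted, this step lies over that span. As to a further step of the class, the reaction energy at ωB97M-V/def2-TZVP is estimated as the one at B3LYP-D3(BJ)/def2-SVP plus 6.8 kcal/mol, allowing 0.9 kcal/mol, that span's farthest reach from its median; the margin tells how well the one level can stand in for the other in this class, not how accurate either is. For this step the rule yields -37.0 kcal/mol plus 6.8 kcal/mol, that is -30.2 kcal/mol; at ωB97M-V/def2-TZVP the calculation gives -29.0 kcal/mol, a gap of 1.2 kcal/mol, outside the margin; if the 6.8 kcal/mol is left out, the gap comes to 8.0 kcal/mol.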